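The bonds to be made and broken, named by their atom labels, are read from the reaction `O=[C:3]=[CH:2]/[CH:9]=[C:4](/c1cccnc1)[CH:5]=[CH2:8]>>O=[C:3]1[CH2:8][CH:5]=[C:4](c2cccnc2)[CH:9]=[CH:2]1`. The step drawn here, read from left to right, is a six-electron ring closure of a dienylketene to a cyclohexa-2,4-dienone. C3-C8 is the new bond on the product side, and it links the two ends of the reactant's carbon chain. The reactant is an open chain of six carbons with three carbon-carbon double bonds: C3 is the central carbon of the ketene, doubly bonded to oxygen and to C2; C9 is doubly bonded to C4; and C5 is doubly bonded to the methylene end C8. The product is a six-membered ring ketone. No connection between two atoms is gone; what is lost on the product side is double-bond character at three drawn places. C3-C2 drops to a single bond, C9-C4 drops to a single bond, and C5-C8 drops to a single bond. C2-C9 rises to a double bond, and C4-C5 rises to a double bond. At the new bond, C3 bears the oxygen and no hydrogen, while C8 bears two hydrogens. C4 bears the pyridine ring, attached through a ring carbon separated from the nitrogen by one further ring carbon. C2, C9 and C5 each bear one hydrogen. By reaction energy is meant the difference between the minima at the two ends of the path; electronic energies in the gas phase are used throughout; the geometries come from B3LYP-D3(BJ)/def2-SVP and stay the same at both levels. At B3LYP-D3(BJ)/def2-SVP this step's reaction energy is -27.9 kcal/mol; at B3LYP-D3(BJ)/def2-TZVP it is -25.6 kcal/mol: a shift of +2.3 kcal/mol. In this class, with 67 steps counted, the shift has its median at +2.7 kcal/mol; +2.2 kcal/mol to +3.1 kcal/mol holds eight of ten; this step is among those counted and lies inside that span. For a further step in this class, the estimate of the reaction energy at B3LYP-D3(BJ)/def2-TZVP is the value at B3LYP-D3(BJ)/def2-SVP plus 2.7 kcal/mol, give or take 0.5 kcal/mol, as far as that span reaches from the median; the margin tells how well the one level can stand in for the other in this class, not how accurate either is. This step by the rule: -27.9 kcal/mol plus 2.7 kcal/mol comes to -25.2 kcal/mol; at B3LYP-D3(BJ)/def2-TZVP the calculation gives -25.6 kcal/mol; the difference, 0.4 kcal/mol, is inside the margin.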